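Reacting atoms and what sits on them, straight from the drawing: `O=[C:9]=[CH2:8].CC(C)(C(F)(F)F)[C:3]#[CH:2]>>CC(C)(C(F)(F)F)[C:3]1=[CH:2][C:9](=O)[CH2:8]1`. As drawn, from left to right, this step is a [2+2] cycloaddition of a ketene with an alkyne to a cyclobutenone.

In the ketene, C8 is a methylene end with two hydrogens, double-bonded to C9. C9 carries no hydrogen: it is the central carbon, with one double bond to C8 and another to the oxygen. In the alkyne, C2 is the terminal carbon and bears one hydrogen. C3 is the internal carbon, and its substituent is a carbon carrying two methyl groups and a trifluoromethyl group. Two bonds form: C8-C3 joins the methylene end to the substituted alkyne carbon, and C9-C2 joins the central ketene carbon to the terminal alkyne carbon. C8-C9 drops to a single bond. C2-C3, triple in the alkyne, is a double bond in the product. The product has a four-membered ring in which C3 and C2 are the alkene carbons, C9 is the ketone carbon, and C8 is a methylene flanked by C3 and C9.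

Nothing was optimised in a solvent model: the gas-phase geometries are kept, and the energy in such a model is computed on them as they are; one level serves throughout, B3LYP-D3(BJ)/def2-SVP, and the energies are electronic; each barrier stands above the separated molecules. This step has a barrier of 22.6 kcal/mol in the gas phase and one of 20.8 kcal/mol in a conductor-like polarizable continuum model of acetonitrile: the change of medium shifts the barrier by -1.8 kcal/mol. Looking at all 80 counted steps of this class, a median shift of -1.7 kcal/mol is found, and a span of -3.2 kcal/mol to -0.4 kcal/mol for eight of ten; this step, itself counted, lies within that span. Where a further step of this class comes in, the barrier in the conductor-like model of acetonitrile is estimated as the one in the gas phase less 1.7 kcal/mol; the margin that goes with the estimate is 1.5 kcal/mol, the span's greatest distance from the median; such a margin leaves the continuum model's own error aside; the margin of this class is larger than half of its median shift (1.5 kcal/mol against 1.7 kcal/mol): in eight of ten counted steps the barrier shifts the same way, by -3.2 kcal/mol at one end and -0.4 kcal/mol at the other. On the present step 22.6 kcal/mol less 1.7 kcal/mol comes out at 20.9 kcal/mol; the barrier computed in the conductor-like model of acetonitrile is 20.8 kcal/mol; the two lie 0.1 kcal/mol apart, inside the margin; without the 1.7 kcal/mol of the rule the gap is 1.8 kcal/mol.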